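`COC(=O)[C:7]#[N+:4][S-:6].CC[C:5]#[C:9]C(=O)OC`

For the bonds C7-C5 and S6-C9 to be made, and for C7-N4 and C5-C9 to give up their triple-bond order, in `COC(=O)[C:7]#[N+:4][S-:6].CC[C:5]#[C:9]C(=O)OC>>CC[c:5]1[c:7](C(=O)OC)[n:4][s:6][c:9]1C(=O)OC`, what barrier has to be passed, and what margin belongs on a further reaction of this class?

As drawn, from left to right, this step is a 1,3-dipolar cycloaddition of a nitrile sulfide to an alkyne.

One reactant, `COC(=O)[C:7]#[N+:4][S-:6]`, offers a chain of three reacting atoms: C7, N4 and S6. C7 carries a methyl ester group and is joined to N4 by a triple bond. N4 bears a formal positive charge. S6 is bound to N4 by a single bond, bears a formal negative charge and stands at the end of the chain, with no further substituent. The other reactant, `CC[C:5]#[C:9]C(=O)OC`, is an alkyne with two different ends. C5 and C9 are joined by a triple bond; C5 carries an ethyl group and C9 a methyl ester group.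

The labels pair the ends of the two reactants: C7 meets C5, and S6 meets C9. The other pairing, C7 with C9 and S6 with C5, is not the one drawn here. No bond is marked as breaking, and every atom of both reactants stands in the product.

The product, `CC[c:5]1[c:7](C(=O)OC)[n:4][s:6][c:9]1C(=O)OC`, holds one new five-membered ring made of C5, C7, N4, S6 and C9, closed by the new bonds C7-C5 and S6-C9. C7-N4 and C5-C9, each drawn as a triple bond in its reactant, are now ring bonds. The formal charges on N4 and S6 are gone. C7 still bears its methyl ester group, C5 its ethyl group and C9 its methyl ester group, and S6 now has two ring neighbours, N4 and C9.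

Counted from the separated molecules; in this class two molecules meet at the saddle point; all at B3LYP-D3(BJ)/def2-SVP, geometries and harmonic frequencies too, as ideal gases at 298.15 K and 1 atm each.

From electronic to Gibbs free energy a barrier adds three changes: zero-point energy, thermal enthalpy, and entropy times minus the temperature.

5.4 kcal/mol in electronic energy, 18.8 kcal/mol in free energy: a correction of +13.4 kcal/mol.

By itself the entropy term is +13.3 kcal/mol: two molecules that moved freely are one unit at the saddle point, and that motion is now vibration.

337 reactions counted for the class: a median correction of +12.0 kcal/mol, four in five between +10.6 kcal/mol and +13.8 kcal/mol; here it lies inside that range.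

A margin of 1.8 kcal/mol around the electronic barrier plus 12.0 kcal/mol took in at least four in five of these reactions: keep it for a further reaction.

For this reaction the sum is 17.4 kcal/mol, the computed barrier 18.8 kcal/mol: a gap of 1.4 kcal/mol, inside the margin.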